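`[CH:5]#[N+:9][NH-:3].CC(=O)O[CH:1]=[CH2:4]`

Which bonds have to be made and broken between C5, C1, N3 and C4 in `[CH:5]#[N+:9][NH-:3].CC(=O)O[CH:1]=[CH2:4]>>CC(=O)O[C@@H:1]1[CH:5]=[N:9][NH:3][CH2:4]1`? The step drawn here, read from left to right, is a 1,3-dipolar cycloaddition of a nitrile imine to an alkene.

What are the two molecules on the left? In `[CH:5]#[N+:9][NH-:3]`, C5 carries one hydrogen and a triple bond to N9, which bears the positive charge. N9 is joined to N3, which carries one hydrogen and bears the negative charge. In `[CH2:4]=[CH:1]OC(C)=O`, vinyl acetate, C1 and C4 share a double bond. C1 carries one hydrogen and the acetate oxygen, and C4 is a methylene end.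

What is new on the right? C5-C1 and N3-C4 form, and `CC(=O)O[C@@H:1]1[CH:5]=[N:9][NH:3][CH2:4]1` has a ring of five atoms: C1, C5, N9, N3 and C4. C1, with its acetate group, is drawn as a stereocentre, and this side has no formal charges.

What is gone? No bond is lost outright. C1-C4 drops to a single bond, and C5-N9, triple on the left, is double on the right.

Both levels are run on one set of geometries, from B3LYP-D3(BJ)/def2-SVP; each reaction energy is taken between the separate, relaxed molecules of the two sides; electronic energies in the gas phase are used throughout.

This step's reaction energy reads -56.5 kcal/mol at B3LYP/def2-SVP and -61.5 kcal/mol at B3LYP-D3(BJ)/def2-SVP; that is a shift of -5.0 kcal/mol.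

Over 323 counted steps of this class, the median shift is -7.1 kcal/mol and eight of ten fall between -9.2 kcal/mol and -5.6 kcal/mol; among those counted, this step lies over that span.

On a further step of the class, the estimate of the reaction energy at B3LYP-D3(BJ)/def2-SVP is the value at B3LYP/def2-SVP less 7.1 kcal/mol, usually to within 2.1 kcal/mol, that span's farthest reach from its median; such a margin covers the move from one level to the other and says nothing of the error left at the second.

For this step the rule yields -56.5 kcal/mol less 7.1 kcal/mol, that is -63.6 kcal/mol, against -61.5 kcal/mol at B3LYP-D3(BJ)/def2-SVP; the two values lie 2.1 kcal/mol apart, inside the margin; since the margin is the span's longer side, a step beyond the end nearer the median can still lie inside it.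

How often such an estimate holds was counted on some computed cases of the class; for further cases it may hold less often.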